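`COC(OC)[CH2:9][OH:5].CC(C)[CH:1]=[O:4]>>COC(OC)[CH:9]=[O:5].CC(C)[CH2:1][OH:4]`

`Brc1ccc([CH2:9][OH:5])cc1.CC(C)[CH:1]=[O:4]>>Brc1ccc([CH:9]=[O:5])cc1.CC(C)[CH2:1][OH:4]`

Taken from left to right as drawn, the one reaction is an uncatalysed transfer of two hydrogens from an alcohol to a carbonyl group and so is the other.

One thing differs between the two structures: the group on C9, dimethoxymethyl in the dimethoxymethyl member and 4-bromophenyl in the 4-bromophenyl member. The left-hand side of each holds two molecules: an alcohol with its hydroxyl carbon at C9, and an aldehyde with its carbonyl carbon at C1, which carries an isopropyl group. The right-hand side holds the opposite pair: an aldehyde at C9 and an alcohol at C1. In both members the right-hand side has the new bonds H9-C1 and H5-O4, while H9-C9 and O5-H5 are gone. C9-O5 rises to a double bond, and C1-O4 drops to a single bond.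

Now the changed group. On both sides it sits directly on C9, an atom whose bonds change, and it stays in the molecule that holds C9, apart from C1 and O4. In the dimethoxymethyl member, the group's central carbon is bonded to C9 and bears two methoxy groups, whose oxygens are one atom out from C9. In the 4-bromophenyl member, a carbon of the six-membered ring is bonded to C9, and the bromine stands on the ring carbon opposite it.

Only the level changes; the reaction energies stay electronic and in the gas phase; reaction energies are ranked with their signs, the more negative being the lower, and not ranked at 1.0 kcal/mol or less apart; the same structures, those optimised at B3LYP-D3(BJ)/def2-SVP, are used at both levels; for both members the reaction energy is taken between the separate, relaxed molecules of the two sides, right-hand side less left-hand side.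

At B3LYP-D3(BJ)/def2-SVP the dimethoxymethyl member shows a reaction energy of 5.9 kcal/mol, the 4-bromophenyl member one of -3.5 kcal/mol; the difference comes to 9.4 kcal/mol, and the lower value belongs to the 4-bromophenyl member.

The dimethoxymethyl member has a reaction energy of 5.6 kcal/mol at ωB97M-V/def2-TZVP, the 4-bromophenyl member one of -2.1 kcal/mol, so that the 4-bromophenyl member lies 7.7 kcal/mol lower.

The 4-bromophenyl member's reaction energy less the dimethoxymethyl member's equals the energy of an exchange on paper, in which the 4-bromophenyl member's reaction runs forwards and the dimethoxymethyl member's backwards.

On going from B3LYP-D3(BJ)/def2-SVP to ωB97M-V/def2-TZVP the reaction energy of the dimethoxymethyl member shifts by -0.3 kcal/mol, the one of the 4-bromophenyl member by +1.4 kcal/mol; the difference between the two changes by 1.7 kcal/mol, from -9.4 kcal/mol to -7.7 kcal/mol.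

From 225 reactions of this class 249 pairs were formed and counted: the median sizes are 0.6 kcal/mol for the shift of a reaction energy and 0.5 kcal/mol for the change of a difference; in eight pairs out of ten the change stays at 1.2 kcal/mol or less; a lower member is named at B3LYP-D3(BJ)/def2-SVP in 157 pairs; at ωB97M-V/def2-TZVP that member stays lower in 139, gives way in none, and the call is too close in 18; that count includes this pair.

For one more pair from the class, carry the difference at B3LYP-D3(BJ)/def2-SVP over unchanged; eight times out of ten the difference at ωB97M-V/def2-TZVP lies within 1.2 kcal/mol of that; the ranking is kept in 139 of 157 ranked pairs; one reaction energy alone shifts by 0.6 kcal/mol in the median, more than the 0.5 kcal/mol of a difference but short of double; whether either level is right in itself, these counts do not say.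

This pair: a change of 1.7 kcal/mol in the difference, outside the 1.2 kcal/mol that covers eight pairs in ten; the ranking is the same both times: the 4-bromophenyl member lies lower at B3LYP-D3(BJ)/def2-SVP and at ωB97M-V/def2-TZVP.

How often such an estimate holds was counted on some computed cases of the class; for further cases it may hold less often.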